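Which bonds have to be made and broken to get from the left side to the right side of `COC(=O)CC[C:1]#[CH:4].C[S:8][OH:3]>>COC(=O)CC[C:1](=[CH2:4])[S@@:8](C)=[O:3]`?

Good question, and the labels answer it. C4-H3 and C1-S8 have to be made, and O3-H3 has to be broken. As drawn, from left to right, this step is a syn addition of a sulfenic acid to an alkyne over five centres, giving the vinyl sulfoxide. Now take the molecules one by one. On the left stands `[CH:4]#[C:1]CCC(=O)OC`, a methyl ester whose chain of two methylene groups ends in a terminal alkyne: C1 carries that chain, and C4 carries one hydrogen of its own. Beside it stands `C[S:8][OH:3]`, the sulfenic acid, in which S8 carries a methyl group and O3, and O3 carries H3. On the right stands one molecule, `[CH2:4]=[C:1](CCC(=O)OC)[S@@:8](C)=[O:3]`. H3 passes from O3 to C4, which now bears two hydrogens as a methylene end. C4-C1 is drawn triple on the left and double on the right. C1 carries the chain, S8 and its double bond to C4. S8 holds the methyl group, C1 and O3, and the sulfur-oxygen link, single on the left, is drawn double on the right. S8 is a stereocentre in the product, drawn with a fixed configuration.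

Each reaction energy is taken between the separate, relaxed molecules of the two sides; all energies are electronic energies in the gas phase; the two levels differ in how the energy is computed, not in the structures: the geometries are those of B3LYP-D3(BJ)/def2-SVP. From B3LYP/def2-SVP to B3LYP-D3(BJ)/def2-SVP this step's reaction energy goes from -19.3 kcal/mol to -27.5 kcal/mol: a shift of -8.2 kcal/mol. Within the class, over 289 counted steps, the same change of level shifts the reaction energy by -7.2 kcal/mol in the median, by -9.7 kcal/mol to -5.6 kcal/mol in eight of ten; this step, one of those counted, lies inside that span. On a further step of the class, the estimate of the reaction energy at B3LYP-D3(BJ)/def2-SVP is the value at B3LYP/def2-SVP less 7.2 kcal/mol, usually to within 2.5 kcal/mol, that span's farthest reach from its median; the margin tells how well the one level can stand in for the other in this class, not how accurate either is. Applied to this step, the rule turns -19.3 kcal/mol into -26.5 kcal/mol (less 7.2 kcal/mol), against -27.5 kcal/mol at B3LYP-D3(BJ)/def2-SVP, 1.0 kcal/mol away, inside the margin.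

How often such an estimate holds was counted on some computed cases of the class; for further cases it may hold less often.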